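`Fc1ccc([C:4]#[N+:1][CH2-:5])cc1.C[C:2]#[C:6]C(F)(F)F>>C[C:2]1=[C:6](C(F)(F)F)[C:4](c2ccc(F)cc2)=[N:1][CH2:5]1`

`C[C:4]#[N+:1][CH2-:5].C[C:2]#[C:6]C(F)(F)F>>C[C:4]1=[N:1][CH2:5][C:2](C)=[C:6]1C(F)(F)F`

The pair shown is made of two reactions of a single class: each time, from left to right as drawn, a 1,3-dipolar cycloaddition of a nitrile ylide to an alkyne.

The left-hand side of both the 4-fluorophenyl member and the methyl member holds the same alkyne, with a triple bond between C2 and C6, a methyl group on C2 and a trifluoromethyl group on C6. Beside it in each member stands a nitrile ylide: the methylene end C5, drawn with a negative formal charge, is bonded to N1, drawn with a positive one, and N1 is triple-bonded to C4. The right-hand side of each member is a single molecule with a five-membered ring containing one nitrogen atom. That ring consists of C2, C6, C4, N1 and C5. Two bonds are new on the right-hand side: C4-C6 and C5-C2. No connection between two atoms is gone, and C2-C6 is drawn there as a double bond. The carbon-nitrogen triple bond of the ylide is likewise drawn as a double bond, and the formal charges on C5 and N1 are absent. The one group that is changed sits on C4: a 4-fluorophenyl group in the 4-fluorophenyl member, a methyl group in the methyl member. On both sides of each reaction it is attached directly to C4, an atom whose bonds change. The fluorine atom of the 4-fluorophenyl group stands on the benzene ring, at the position opposite the ring carbon attached to C4.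

The level B3LYP-D3(BJ)/def2-SVP and electronic energy are common to the four reaction energies; right-hand side less left-hand side, taken between the separate, relaxed molecules of the two sides: that is either member's reaction energy; the same structures, those optimised in the gas phase, are used in both media; a difference of 1.0 kcal/mol or less is too close to call; above that, the lower reaction energy is the more negative or less positive one. In the gas phase the reaction energy of the 4-fluorophenyl member is -94.0 kcal/mol and that of the methyl member -97.1 kcal/mol, so that the methyl member lies 3.1 kcal/mol lower. In a conductor-like polarizable continuum model of acetonitrile, -93.4 kcal/mol is computed as the reaction energy of the 4-fluorophenyl member, -96.5 kcal/mol as that of the methyl member; the methyl member's reaction energy is the lower of the two, by 3.1 kcal/mol. The difference, the methyl member's reaction energy less the 4-fluorophenyl member's, is itself a reaction energy: that of a formal exchange, the methyl member's reaction run forwards and the 4-fluorophenyl member's run backwards. From the gas phase to the conductor-like model of acetonitrile, +0.6 kcal/mol is the shift of the 4-fluorophenyl member's reaction energy and +0.6 kcal/mol that of the methyl member's: the difference stays at -3.1 kcal/mol, the same to the tenth. In this class, where 330 pairs of 305 reactions are counted, 0.3 kcal/mol is the median size of a difference's change, 1.0 kcal/mol that of a reaction energy's shift; in eight pairs out of ten the change is 0.6 kcal/mol or less; a lower member is named in the gas phase in 193 pairs; in the conductor-like model of acetonitrile that member stays lower in 177, gives way in none, and the call is too close in 16; this pair was itself counted for the class. If a pair is a new one of this class, the difference in the gas phase serves as the estimate in the conductor-like model of acetonitrile, to within 0.6 kcal/mol eight times out of ten; the lower member stays the lower in 177 of 193 pairs that can be ranked; a difference changes by 0.3 kcal/mol in the median, a reaction energy on its own shifts by 1.0 kcal/mol: at least twice as much; the counts compare one setting with the other and give no verdict on the continuum model. The rule holds exactly here: the difference is the same to the tenth at both settings; in the gas phase as in the conductor-like model of acetonitrile, the lower reaction energy belongs to the methyl member.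

How often such an estimate holds was counted on some computed cases of the class; for further cases it may hold less often.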